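`O=[C:7]([CH:8]=[N+:2]=[N-:1])[CH2:6]C1OCCO1`

Two molecules share one reacting core: a carbonyl carbon C7 flanked by the diazo carbon C8 and the methylene carbon C6. The ring-bearing member is `[N-]=[N+]=CC(=O)CC1OCCO1` and the propyl member is `CCCCC(=O)C=[N+]=[N-]`. The step in the ring-bearing member is written `O=[C:7]([CH:8]=[N+:2]=[N-:1])[CH2:6]C1OCCO1>>[N:1]#[N:2].O=[C:7]=[CH:8][CH2:6]C1OCCO1`. As drawn, C6-C8 forms, C6-C7 breaks and C8-N2 breaks, and N1 and N2 leave as dinitrogen. The group that differs sits on C6, an atom that loses one bond and gains another. In one member it is a five-membered ring attached through its carbon between two oxygens; in the other it is a straight propyl chain.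

The forecaster reasoned that C6 had to carry electron density toward C8 as the C8-N2 bond broke. It reasoned that the barrier should track how electron-rich the migrating methylene was. A propyl chain was thought to push density onto C6 and let it migrate readily. The carbon bearing two oxygens would pull density away from C6 and would make it a poorer migrating group. The forecaster concluded that the propyl member should have the lower barrier, and it expected a definite gap between the two members.

Energies are given in electronic energy at ωB97M-V/def2-TZVP//B3LYP-D3(BJ)/def2-SVP in the gas phase, unless something else is named, and a barrier is counted from the reactant at its lowest located minimum. For the barriers, the blind forecast that the propyl member would have the lower barrier does not hold: the barrier in electronic energy above the reactant at its lowest located minimum at ωB97M-V/def2-TZVP//B3LYP-D3(BJ)/def2-SVP in the gas phase for the 1,3-dioxolan-2-yl member, 32.4 kcal/mol, is lower than that for the propyl member, 33.6 kcal/mol. The blind forecast of 1.5 kcal/mol for the gap by which the propyl member would lie below the other, both barriers taken in electronic energy above the reactant at its lowest located minimum at ωB97M-V/def2-TZVP//B3LYP-D3(BJ)/def2-SVP in the gas phase, came out 2.7 kcal/mol too large. In the calculation, the barrier in electronic energy above the reactant at its lowest located minimum at ωB97M-V/def2-TZVP//B3LYP-D3(BJ)/def2-SVP in the gas phase of the propyl member lies 1.2 kcal/mol above that of the 1,3-dioxolan-2-yl member.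

The transition state of each member comes next. Bond orders are Wiberg bond orders in the IAO basis, at B3LYP-D3(BJ)/def2-SVP. The varied group stands on C6. The next bonds to ask about are C6-C8 and C6-C7. The optimised structures have 2.21 Å for C6-C8 and 1.59 Å for C6-C7 and 2.22 Å for C8-N2 at the transition state of the 1,3-dioxolan-2-yl member, and 2.23 Å for C6-C8 and 1.59 Å for C6-C7 and 2.18 Å for C8-N2 at the transition state of the propyl member. The two members are about the same in the C6-C8 distance, the C6-C7 distance, the mean share of their change in bond order that the three forming and breaking bonds have made and the synchronicity, all at the transition state. The bond to the departing nitrogen is C8-N2, and C8-N2 at the transition state of the 1,3-dioxolan-2-yl member, 2.22 Å, is longer than that bond at the transition state of the propyl member, 2.18 Å. Among the three bonds, at the transition state of the 1,3-dioxolan-2-yl member, C8-N2 is further along than C6-C8, and C8-N2 is further along than C6-C7 at the transition state of the 1,3-dioxolan-2-yl member. C8-N2 is further along than C6-C8 at the transition state of the propyl member, and at the transition state of the propyl member, C6-C7 is less advanced than C8-N2.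

At the end of the step, the reaction energy in electronic energy between the separate, relaxed molecules of the two sides at ωB97M-V/def2-TZVP//B3LYP-D3(BJ)/def2-SVP in the gas phase for the 1,3-dioxolan-2-yl member, -35.3 kcal/mol, is lower than that for the propyl member, -32.1 kcal/mol. For a second computed pair, the barrier in electronic energy above the reactant at its lowest located minimum at B3LYP-D3(BJ)/def2-SVP in the gas phase for the 1,3-dioxolan-2-yl member, 44.4 kcal/mol, and that for the propyl member, 43.9 kcal/mol, are about the same.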